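The question is how high the barrier of the step `C[C:9]([CH:2]=[CH2:5])=[CH2:8].c1cc(C[CH:1]=[O:3])co1>>C[C:9]1=[CH:2][CH2:5][O:3][C@@H:1](Cc2ccoc2)[CH2:8]1` stands, and what that phrase means when one saddle point carries several numbers. C9 bears a methyl group and is bonded to C2 and C8, and C5 and C8 are methylene ends. C1 is an aldehyde carbon with O3 as its oxygen, and a methylene link joins C1 to a furan ring. Two bonds form, C8-C1 and C5-O3. C1-O3 drops to a single bond, C9-C2 rises to a double bond, and C8-C9 and C2-C5 drop to single bonds. The product holds a six-membered ring with one oxygen in it.

The step drawn here, read from left to right, is a hetero-Diels-Alder reaction of a diene with a heterodienophile.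

The forecaster reasoned that nothing withdrew electron density from the carbonyl and that no acid was there to polarize it. The forecaster judged the diene only mildly enriched by its single methyl group. Such an unassisted aldehyde should face a demanding climb. The strong carbonyl pi bond should make the outcome less exothermic than in an all-carbon case.

The setting, unless another is named: electronic energy, ωB97M-V/def2-TZVP//B3LYP-D3(BJ)/def2-SVP, the gas phase, with a barrier measured from the separated molecules. The calculation arrives at a 24.7 kcal/mol barrier at ωB97M-V/def2-TZVP//B3LYP-D3(BJ)/def2-SVP in the gas phase, in electronic energy, above the separated molecules. The blind forecast of 31.0 kcal/mol for the barrier in electronic energy above the separated molecules at ωB97M-V/def2-TZVP//B3LYP-D3(BJ)/def2-SVP in the gas phase proved 6.3 kcal/mol too high.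

The kinds of energy come next. Zero-point energy brings a 26.4 kcal/mol barrier at ωB97M-V/def2-TZVP//B3LYP-D3(BJ)/def2-SVP in the gas phase, in electronic energy with zero-point energy, above the separated molecules. Enthalpy brings a 25.7 kcal/mol barrier at ωB97M-V/def2-TZVP//B3LYP-D3(BJ)/def2-SVP in the gas phase, in enthalpy, above the separated molecules. Free energy brings a 39.1 kcal/mol barrier at ωB97M-V/def2-TZVP//B3LYP-D3(BJ)/def2-SVP in the gas phase, in free energy (harmonic, 1 atm), above the separated molecules. On the geometry's own level, going from electronic energy to free energy (harmonic, 1 atm) at B3LYP-D3(BJ)/def2-SVP in the gas phase raises the barrier, counted from the separated molecules, by 14.4 kcal/mol. A change of standard state yields a 37.2 kcal/mol barrier at ωB97M-V/def2-TZVP//B3LYP-D3(BJ)/def2-SVP in the gas phase, in free energy (harmonic, 1 M), above the separated molecules.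

The treatment of low modes after Grimme places each vibration's entropy between that of a harmonic oscillator and that of a free rotor, the closer to the rotor the softer the vibration, while zero-point energy and enthalpy stay harmonic. This treatment yields a 40.2 kcal/mol barrier at ωB97M-V/def2-TZVP//B3LYP-D3(BJ)/def2-SVP in the gas phase, in free energy (low modes after Grimme, 1 atm), above the separated molecules. With the standard state changed as well, the figure is a 38.3 kcal/mol barrier at ωB97M-V/def2-TZVP//B3LYP-D3(BJ)/def2-SVP in the gas phase, in free energy (low modes after Grimme, 1 M), above the separated molecules.

The level of theory is the remaining variable. One set of structures, the saddle point and the minima on both sides as optimised at B3LYP-D3(BJ)/def2-SVP, gives a barrier in electronic energy above the separated molecules in the gas phase of 19.3 kcal/mol at B3LYP-D3(BJ)/def2-SVP, 22.7 kcal/mol at B3LYP-D3(BJ)/def2-TZVP, 21.4 kcal/mol at M06-2X/6-31G(d), 25.3 kcal/mol at M06-2X/def2-TZVP and 24.7 kcal/mol at ωB97M-V/def2-TZVP. Taking the basis first, from B3LYP-D3(BJ)/def2-SVP to B3LYP-D3(BJ)/def2-TZVP//B3LYP-D3(BJ)/def2-SVP the barrier, counted from the separated molecules, rises by 3.4 kcal/mol; both barriers are in electronic energy in the gas phase. Turning to the other functional, from B3LYP-D3(BJ)/def2-SVP to M06-2X/6-31G(d)//B3LYP-D3(BJ)/def2-SVP the barrier, counted from the separated molecules, rises by 2.1 kcal/mol; both barriers are in electronic energy in the gas phase. With its own triple-zeta basis, from B3LYP-D3(BJ)/def2-SVP to M06-2X/def2-TZVP//B3LYP-D3(BJ)/def2-SVP the barrier, counted from the separated molecules, rises by 6.0 kcal/mol; both barriers are in electronic energy in the gas phase.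

Where does the step lead? The geometry's own level gives a reaction energy of -24.7 kcal/mol at B3LYP-D3(BJ)/def2-SVP in the gas phase, in electronic energy, between the minima at the two ends of the path. The home setting gives a reaction energy of -26.0 kcal/mol at ωB97M-V/def2-TZVP//B3LYP-D3(BJ)/def2-SVP in the gas phase, in electronic energy, between the minima at the two ends of the path. The separated sides give a reaction energy of -28.4 kcal/mol at ωB97M-V/def2-TZVP//B3LYP-D3(BJ)/def2-SVP in the gas phase, in electronic energy, between the separate, relaxed molecules of the two sides. The blind forecast of -17.0 kcal/mol for the reaction energy in electronic energy between the separate, relaxed molecules of the two sides at ωB97M-V/def2-TZVP//B3LYP-D3(BJ)/def2-SVP in the gas phase proved 11.4 kcal/mol too high.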